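The thought that comes on seeing `C#[C:6][CH2:8][CH2:3][C:9](=O)CO>>C#[C:6][C:9](=O)CO.[CH2:8]=[CH2:3]` is of four reacting carbons closing into a ring. The chain runs from the alkyne carbon C6 through the two methylene carbons C8 and C3 to the carbonyl carbon C9, and C9 also carries the hydroxymethyl group. As drawn, C9-C6 forms, while C3-C9 and C8-C6 break. C8 and C3 leave as ethylene, `C=C`, and the alkyne ends up attached directly to the carbonyl carbon in `C#CC(=O)CO`.

The forecaster reasoned that this would be a concerted loss of ethylene through a four-membered arrangement. It reasoned that a four-centre shift of sigma bonds would be orbitally disfavoured in the geometry the chain allows. The forecaster thought the alkyne on C6 could begin to accept the new bond to C9 and lower the cost somewhat. The carbonyl on C9 should polarise that centre, and the hydroxymethyl group should stand aside as a spectator. The forecaster judged that these neighbours would offer scant relief from the orbital penalty. For the geometry, the forecaster expected a roughly synchronous process. It expected the forming C9-C6 and the breaking C3-C9 to be stretched to comparable lengths, near the midpoint between bonded and separated. It reasoned that C9-C6 would be slightly the shorter of the two, with the compact alkyne carbon gaining partial bond character early. The forecaster concluded that the transition state would be central, with both bonds near that midpoint.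

Now for the calculation, starting with the energies. Barriers are counted from the minimum at the reactant end of the path; unless something else is named they are given in electronic energy, in the gas phase, at ωB97M-V/def2-TZVP//B3LYP-D3(BJ)/def2-SVP. For the whole step the calculation gives a 29.2 kcal/mol reaction energy in electronic energy between the minima at the two ends of the path at ωB97M-V/def2-TZVP//B3LYP-D3(BJ)/def2-SVP in the gas phase. The climb to the saddle point is the next question. Keeping the structures of the saddle point and of the minima on both sides as B3LYP-D3(BJ)/def2-SVP gave them, the barrier in electronic energy above the minimum at the reactant end of the path in the gas phase is 82.0 kcal/mol at B3LYP-D3(BJ)/def2-SVP, 85.4 kcal/mol at M06-2X/def2-TZVP and 86.2 kcal/mol at ωB97M-V/def2-TZVP. The blind forecast of 78.0 kcal/mol for the barrier in electronic energy above the minimum at the reactant end of the path at ωB97M-V/def2-TZVP//B3LYP-D3(BJ)/def2-SVP in the gas phase was 8.2 kcal/mol too low.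

The saddle point itself carries a single imaginary frequency of 795i cm-1, and the path runs in one stage. Turning to the bonds, the optimised structure has C9-C6 measuring 1.67 Å at the transition state, against C9-C6 measuring 1.46 Å at the product end of the path. The blind forecast of 2.05 Å for C9-C6 at the transition state was 0.38 Å too long. The bond to the carbonyl carbon starts out with C3-C9 measuring 1.53 Å at the reactant end of the path and stands at the saddle point with C3-C9 measuring 1.75 Å at the transition state. The forecast of 2.15 Å for C3-C9 was 0.40 Å too long. The bond to the alkyne carbon goes from C8-C6 measuring 1.46 Å at the reactant end of the path to C8-C6 measuring 2.02 Å at the transition state.

That leaves the question of how far each bond has come, and for this by bond order is meant the Wiberg bond order in the IAO basis, by charge the IAO charge, at B3LYP-D3(BJ)/def2-SVP. The saddle point has a C9-C6 bond order of 0.71 at the transition state, a C3-C9 bond order of 0.63 and a C8-C6 bond order of 0.36. The link that stays in ethylene shows a C3-C8 bond order of 1.23. C9-C6 has covered 69% of the way to its product bond order. Of the two bonds that break, C3-C9 has covered 35% of the way to its product bond order, while C8-C6 has covered 66% of the way to its product bond order. Set side by side, at the transition state, C9-C6 is further along than C3-C9, and C8-C6 is further along than C3-C9 at the transition state. By this measure, the step is less synchronous than the forecaster expected. The three forming and breaking bonds have made 56% of their change in bond order on average at the transition state. The blind forecast that the transition state would be central holds: this is a central transition state.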